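Which bonds have to be made and broken in `C1C[N+:9]([O-:8])=[CH:1]C1.CC(=O)[N:7]=[C:5]=S>>CC(=O)[N:7]1[O:8][N:9]2CCC[C@H:1]2[C:5]1=S`? C1-C5 forms and O8-N7 forms, two new bonds between the partners. C1-N9 drops to a single bond, and C5-N7 drops to a single bond; no bond is drawn as broken outright. The acetyl group stays on N7, the sulfur stays on C5, and the formal charges on N9 and O8 are gone in the product. The step drawn here, read from left to right, is a 1,3-dipolar cycloaddition of a nitrone to an isothiocyanate. This way round at the carbon-nitrogen double bond is one of several ways in which these two partners could add: at either double bond of the isothiocyanate group, and either way round at each; calculation alone does not settle which way such partners take in an experiment.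

The transition state taken up below has the exo shape. What has to be known before anyone quotes its height? Which kind of energy is meant, from which zero is it counted, and how far does the number move when the kind changes?

The convention comes first: here the level is ωB97M-V/def2-TZVP//B3LYP-D3(BJ)/def2-SVP in the gas phase, energies are told in electronic energy and a barrier is measured from the separated molecules, save where something else is named. For this saddle point the calculation finds a barrier of 24.7 kcal/mol in electronic energy above the separated molecules at ωB97M-V/def2-TZVP//B3LYP-D3(BJ)/def2-SVP in the gas phase. Is that bare electronic figure the one to quote? Vibration has to be asked about next. Zero-point energy is the vibrational energy that a molecule keeps even at absolute zero. Going from electronic energy to electronic energy with zero-point energy at B3LYP-D3(BJ)/def2-SVP in the gas phase raises the barrier, counted from the separated molecules, by 1.7 kcal/mol. With that term in, the step has a barrier of 26.4 kcal/mol in electronic energy with zero-point energy above the separated molecules at ωB97M-V/def2-TZVP//B3LYP-D3(BJ)/def2-SVP in the gas phase.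

What does heat content do to the figure? Going from electronic energy to enthalpy at B3LYP-D3(BJ)/def2-SVP in the gas phase moves the barrier, counted from the separated molecules, by 0.8 kcal/mol: the two values count as about the same. The step then shows a barrier of 25.5 kcal/mol in enthalpy above the separated molecules at ωB97M-V/def2-TZVP//B3LYP-D3(BJ)/def2-SVP in the gas phase.

And once free energy is asked for, what remains of the electronic figure? Going from electronic energy to free energy (harmonic, 1 atm) at B3LYP-D3(BJ)/def2-SVP in the gas phase raises the barrier, counted from the separated molecules, by 15.1 kcal/mol. Free energy gives a barrier of 39.8 kcal/mol in free energy (harmonic, 1 atm) above the separated molecules at ωB97M-V/def2-TZVP//B3LYP-D3(BJ)/def2-SVP in the gas phase.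

Two choices still hide inside a free energy: the treatment of low modes and the standard state. What do the low modes do? Their treatment after Grimme gives a barrier of 40.4 kcal/mol in free energy (low modes after Grimme, 1 atm) above the separated molecules at ωB97M-V/def2-TZVP//B3LYP-D3(BJ)/def2-SVP in the gas phase. Which standard state, then? The harmonic route gives a barrier of 37.9 kcal/mol in free energy (harmonic, 1 M) above the separated molecules at ωB97M-V/def2-TZVP//B3LYP-D3(BJ)/def2-SVP in the gas phase. The route with Grimme's low modes gives a barrier of 38.5 kcal/mol in free energy (low modes after Grimme, 1 M) above the separated molecules at ωB97M-V/def2-TZVP//B3LYP-D3(BJ)/def2-SVP in the gas phase.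

Where does the step lead? The path has a reaction energy of 25.2 kcal/mol in electronic energy between the minima at the two ends of the path at B3LYP-D3(BJ)/def2-SVP in the gas phase. The path also has a reaction energy of 18.8 kcal/mol in electronic energy between the minima at the two ends of the path at ωB97M-V/def2-TZVP//B3LYP-D3(BJ)/def2-SVP in the gas phase.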